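`C[Se@@:9]([CH2:8][C:1](c1ncco1)=[CH2:2])=[O:4]>>C[Se:9][O:4][CH2:2][C:1](c1ncco1)=[CH2:8]`

`C[Si](C)(C)[C:1](=[CH2:2])[CH2:8][Se@@:9](C)=[O:4]>>C[Si](C)(C)[C:1]([CH2:2][O:4][Se:9]C)=[CH2:8]`

Taken from left to right as drawn, each of the two reactions is a [2,3]-sigmatropic rearrangement of an allylic sulfoxide or selenoxide (the Mislow-Evans type).

Where the oxazol-2-yl member carries an oxazol-2-yl ring on C1, the trimethylsilyl member carries a trimethylsilyl group. The ring is joined to C1 through its carbon between nitrogen and oxygen, the trimethylsilyl group through silicon. On the left-hand side of each reaction stands an allylic selenoxide: Se9 bears a methyl group, a double bond to O4 and a single bond to C8, and C8 is joined to C1, which is double-bonded to the terminal methylene carbon C2. On the right-hand side stands its isomer, in which O4 links Se9 to C2, and C8 is the terminal methylene carbon, double-bonded to C1. In both members the right-hand side has a new bond, C2-O4, and C8-Se9 is gone. C2-C1 drops to a single bond, C1-C8 rises to a double bond, and Se9-O4 drops to a single bond. The changed group stands on C1 on both sides. C1 is next to C2 and C8, the carbon atoms of the bonds that form and break, and O4 and Se9 lie further off from the group.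

The structures of reactants and products were optimised once, at B3LYP-D3(BJ)/def2-SVP, and their harmonic frequencies come from that level too; what is compared throughout is the reaction energy at B3LYP-D3(BJ)/def2-SVP in the gas phase; a reaction energy is, for both members, the difference between the reactant and the product, each at its lowest located minimum, left-hand side subtracted from right-hand side; a difference of 1.0 kcal/mol or less is too close to call; above that, the lower reaction energy is the more negative or less positive one; the conditions behind a free energy are an ideal gas at 1 atm for each molecule, and 298.15 K.

In electronic energy the oxazol-2-yl member shows a reaction energy of -16.6 kcal/mol, the trimethylsilyl member one of -15.0 kcal/mol: the oxazol-2-yl member is lower in reaction energy by 1.6 kcal/mol.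

For the reaction energy in free energy the calculation returns -15.3 kcal/mol for the oxazol-2-yl member and -15.5 kcal/mol for the trimethylsilyl member: too close to call, the difference being 0.2 kcal/mol.

The difference, the trimethylsilyl member's reaction energy less the oxazol-2-yl member's, is what a formal exchange would cost or give: the trimethylsilyl member's reaction forwards together with the oxazol-2-yl member's backwards.

On going from electronic energy to free energy the reaction energy of the oxazol-2-yl member shifts by +1.3 kcal/mol, the one of the trimethylsilyl member by -0.5 kcal/mol; the difference was +1.6 kcal/mol and becomes -0.2 kcal/mol: a change of 1.8 kcal/mol.

From 59 reactions of this class 66 pairs were formed and counted: one reaction energy shifts by 0.5 kcal/mol and a pair's difference by 0.5 kcal/mol (median sizes); in eight pairs out of ten the difference changes by 0.9 kcal/mol at most; a lower member is named in electronic energy in 39 pairs; in free energy that member stays lower in 33, gives way in none, and the call is too close in 6; this pair was itself counted for the class.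

On a further pair from this class, take the difference as it stands in electronic energy and use that value in free energy: eight pairs out of ten stay within 0.9 kcal/mol; of the 39 ranked pairs the ranking survives in 33; here the difference is no steadier than a single reaction energy, whose median shift is 0.5 kcal/mol against 0.5 kcal/mol; the 0.9 kcal/mol reflects how the differences scatter, not how accurate the harmonic treatment is.

In this pair the difference changes by 1.8 kcal/mol, outside the rule's 0.9 kcal/mol; and a ranking is possible in electronic energy (the oxazol-2-yl member lower) but not in free energy.

How often such an estimate holds was counted on some computed cases of the class; for further cases it may hold less often.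

On the same geometries the more reliable ωB97M-V/def2-TZVP gives electronic reaction energies of -12.0 kcal/mol for the oxazol-2-yl member and -12.8 kcal/mol for the trimethylsilyl member. By those values the two reaction energies are too close to rank. In free energy, by the same corrections as above, they become -10.7 kcal/mol for the oxazol-2-yl member and -13.3 kcal/mol for the trimethylsilyl member, so there the trimethylsilyl member has the lower reaction energy.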